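`Br[C:8]#[N+:2][O-:3].CO[C:7]1=[CH:1]CCCC1=O`

Two bonds have to be made in this cycloaddition, C8-C7 and O3-C1, and none has to be broken outright. The partners are the bromonitrile oxide `Br[C:8]#[N+:2][O-:3]` and the methoxy-substituted cyclohexenone `CO[C:7]1=[CH:1]CCCC1=O`. In the former, C8 carries the bromine and is drawn with a triple bond to N2, which in turn bears O3 with its formal negative charge. In the latter, C7 carries the methoxy group and sits next to the ring carbonyl, while C1 is the neighbouring ring carbon with one hydrogen. In the product `CO[C@:7]12C(=O)CCC[C@H:1]1[O:3][N:2]=[C:8]2Br` the new five-membered heterocycle shares the C7-C1 edge with the carbocycle. As drawn, C8-N2 drops to a double bond and C7-C1 drops to a single bond. The reacting atoms C8, N2, O3, C1 and C7 form a ring of five atoms at the transition state.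

The drawn structures leave several matters open. Where on the path does the transition state lie? How long are the two forming bonds there, and what bond orders do they carry? Do the bond changes come in one stage or in several? How high is the barrier?

Two conventions are needed for what comes next. For the bonding analysis, bond orders are Wiberg bond orders in the IAO basis. For the energetics, unless something else is named, an energy here is an electronic energy at B3LYP-D3(BJ)/def2-SVP in the gas phase, and a barrier is counted from the complex of the two partners.

On the shape of the path, along the path the bonds change in one stage. The place to look at next is the top of the energy profile, with attention to the two contacts that close the ring, one at the carbon end of the nitrile oxide and one at its oxygen end. In the computed path, 33% into the stretch of the path in which the bonds change, the electronic energy at B3LYP-D3(BJ)/def2-SVP in the gas phase stands at 15.5 kcal/mol above the complex of the two partners; C8-C7 is 2.24 Å long (bond order 0.26), O3-C1 is 2.25 Å long (0.25). This point is the saddle point itself: the transition state comes at 33% of the stretch of the path in which the bonds change, and judged by how far the bond changes have come, the transition state is early.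

The height of this point can be quoted at two levels. On the geometry's own surface the calculation gives a barrier of 15.5 kcal/mol in electronic energy above the complex of the two partners at B3LYP-D3(BJ)/def2-SVP in the gas phase. A single-point refinement on the same geometries yields a barrier of 18.8 kcal/mol in electronic energy above the complex of the two partners at ωB97M-V/def2-TZVP//B3LYP-D3(BJ)/def2-SVP in the gas phase.

How far along the path does each new bond pass the midpoint of its change? For the carbon-carbon contact, C8-C7 reaches half of its change at 50% of the stretch of the path in which the bonds change; for the oxygen-carbon contact, O3-C1 reaches half of its change at 52% of that stretch.

What remains is the product side of the profile. There the quantities to inspect are again the two ring-closing distances with their bond orders, and the position of the energy relative to the complex. At that stage, 76% into the stretch of the path in which the bonds change, the electronic energy at B3LYP-D3(BJ)/def2-SVP in the gas phase stands at 4.7 kcal/mol below the complex of the two partners; C8-C7 is 1.77 Å long (bond order 0.75), O3-C1 is 1.83 Å long (0.69).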